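`F/[CH:4]=[CH:1]/[CH:3]=[CH2:2].C[Si](C)(C)C[CH:5]=[O:6]`

One group changes between these two reactions, and it stands on C5, the aldehyde carbon: a (trimethylsilyl)methyl group in one, a 2-chlorophenyl group in the other. The partner is the same in both, the fluorinated diene `F/[CH:4]=[CH:1]/[CH:3]=[CH2:2]`. With labels on the reacting atoms, the (trimethylsilyl)methyl member runs `F/[CH:4]=[CH:1]/[CH:3]=[CH2:2].C[Si](C)(C)C[CH:5]=[O:6]>>C[Si](C)(C)C[C@@H:5]1[CH2:2][CH:3]=[CH:1][C@H:4](F)[O:6]1`, and the 2-chlorophenyl member runs `F/[CH:4]=[CH:1]/[CH:3]=[CH2:2].Clc1ccccc1[CH:5]=[O:6]>>F[C@@H:4]1[CH:1]=[CH:3][CH2:2][C@H:5](c2ccccc2Cl)[O:6]1`.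

Reading the drawings, two bonds form. The methylene end C2 of the diene bonds to C5, and C4, the carbon with the fluorine, bonds to O6. C3-C1 rises to a double bond, C2-C3 and C1-C4 drop to single bonds, and C5-O6 drops to a single bond. The changed group sits on an atom that gains a bond, and that atom is joined to O6, which gains the other new bond.

What does the swap do to the barrier? Before any energy, the ground rules of the calculation: the level is ωB97M-V/def2-TZVP//B3LYP-D3(BJ)/def2-SVP in the gas phase, the energies are given in electronic energy and a barrier is counted from the separated molecules, unless something else is named. As computed, from the 2-chlorophenyl member to the (trimethylsilyl)methyl member the barrier in electronic energy above the separated molecules at ωB97M-V/def2-TZVP//B3LYP-D3(BJ)/def2-SVP in the gas phase goes up by 5.1 kcal/mol, from 19.5 kcal/mol to 24.6 kcal/mol.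

Now the transition states. Each has the reacting atoms in a ring of six atoms, endo. For the bonds, bond orders are Wiberg bond orders in the IAO basis, at B3LYP-D3(BJ)/def2-SVP. The group stands on C5. How far has C2-C5 come, the new bond on the very carbon that carries the group? And how far has C4-O6 come, the new bond one atom along? How evenly do the two move? Setting the members side by side, the two members are about the same in the mean share of their change in bond order that the two forming bonds have made, the share of its change in bond order that C2-C5 has made, the share of its change in bond order that C4-O6 has made and the synchronicity, all at the transition state.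

Where does the step end? Both reactions close to a six-membered ring with one fluorine on C4 and the varied group on C5: `C[Si](C)(C)C[C@@H]1CC=C[C@H](F)O1` and `F[C@@H]1C=CC[C@H](c2ccccc2Cl)O1`. Between the two ends of the reaction, the reaction energy in electronic energy between the separate, relaxed molecules of the two sides at ωB97M-V/def2-TZVP//B3LYP-D3(BJ)/def2-SVP in the gas phase for the 2-chlorophenyl member, -30.9 kcal/mol, and that for the (trimethylsilyl)methyl member, -31.3 kcal/mol, are about the same.

And with the method that produced the geometries? Computed that way, the barrier in electronic energy above the separated molecules at B3LYP-D3(BJ)/def2-SVP in the gas phase for the (trimethylsilyl)methyl member, 18.7 kcal/mol, is higher than that for the 2-chlorophenyl member, 14.4 kcal/mol.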